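Bonds to keep straight in `C/[CH:2]=[CH:7]\[C:4](C)=[C:3](\C)O>>C[C@@H:2]1[CH:7]=[C:4](C)[C@@:3]1(C)O`: C3-C2 is the new bond, C3-C4 drops to a single bond, C4-C7 rises to a double bond, and C7-C2 drops to a single bond. Nothing on this list breaks outright. One new bond, and three others that only change order.

Reading the drawing: the reactant is an open chain with two carbon-carbon double bonds linked through C7 and C4. C3 carries the hydroxyl group and a methyl group, C4 a methyl group, and C2 a methyl group and a hydrogen. C7 carries a hydrogen and nothing else. Closing C3-C2 joins the two ends of that chain, and the product as drawn has a four-membered carbon ring with the hydroxyl group still on C3.

At the saddle point the reacting atoms form a ring of four atoms. That saddle point and the minima on both sides were optimised at B3LYP-D3(BJ)/def2-SVP in the gas phase. Two further levels are single points on those geometries.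

What I want to pin down: how high is the barrier at the geometry's own level, what do the two single points give, and how far does each lie from the geometry's own number?

Convention for these notes: energies are given in electronic energy at B3LYP-D3(BJ)/def2-SVP in the gas phase, unless something else is named, and a barrier is counted from the minimum at the reactant end of the path.

The geometry's own level has a barrier of 54.0 kcal/mol in electronic energy above the minimum at the reactant end of the path at B3LYP-D3(BJ)/def2-SVP in the gas phase. The single point on the same basis set, with the dispersion term stripped away, carries a barrier of 54.8 kcal/mol in electronic energy above the minimum at the reactant end of the path at B3LYP/def2-SVP//B3LYP-D3(BJ)/def2-SVP in the gas phase. The other single point changes both functional and basis set and carries a barrier of 57.2 kcal/mol in electronic energy above the minimum at the reactant end of the path at M06-2X/def2-TZVP//B3LYP-D3(BJ)/def2-SVP in the gas phase.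

Now the two ends of the path, in the same order of levels. The geometry's own level has a 12.6 kcal/mol reaction energy in electronic energy between the minima at the two ends of the path at B3LYP-D3(BJ)/def2-SVP in the gas phase. Next comes a 12.5 kcal/mol reaction energy in electronic energy between the minima at the two ends of the path at B3LYP/def2-SVP//B3LYP-D3(BJ)/def2-SVP in the gas phase. The last entry is a 10.8 kcal/mol reaction energy in electronic energy between the minima at the two ends of the path at M06-2X/def2-TZVP//B3LYP-D3(BJ)/def2-SVP in the gas phase.

Back to the barrier, and the shifts against the geometry's own level. Taking the dispersion term on its own, at B3LYP-D3(BJ)/def2-SVP, in electronic energy, the D3(BJ) dispersion term moves the barrier, counted from the minimum at the reactant end of the path, by 0.8 kcal/mol, which counts as about the same. For the remaining single point, going from B3LYP-D3(BJ)/def2-SVP to M06-2X/def2-TZVP//B3LYP-D3(BJ)/def2-SVP, in electronic energy in the gas phase, raises the barrier, counted from the minimum at the reactant end of the path, by 3.2 kcal/mol.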